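Which bonds have to be made and which have to be broken, by their atom labels, in `C1CCC([C:2]([CH:5]=[C:8]=[O:10])=[O:9])C1.C[C:3](C(F)(F)F)=[O:4]>>C[C@:3]1(C(F)(F)F)[O:9][C:2](C2CCCC2)=[CH:5][C:8](=[O:10])[O:4]1`?

The step drawn here, read from left to right, is a [4+2] cycloaddition of an alpha-oxoketene with a carbonyl compound to a 1,3-dioxin-4-one.

Which atoms does each molecule bring? The alpha-oxoketene `[O:10]=[C:8]=[CH:5][C:2](=[O:9])C1CCCC1` has a ketone carbonyl, with C2 double-bonded to O9. C2 also bears a cyclopentyl ring and is joined by a single bond to C5. C5 carries one hydrogen and is double-bonded to C8, and C8 is double-bonded to O10, which makes C8 the central carbon of the ketene unit. The carbonyl compound `C[C:3](=[O:4])C(F)(F)F` has C3 double-bonded to O4, and C3 bears a methyl group and a trifluoromethyl group.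

Which bonds are new? Two bonds form. O9-C3 joins the ketone oxygen of the alpha-oxoketene to the carbonyl carbon of the carbonyl compound, and C8-O4 joins the central ketene carbon to the carbonyl oxygen. No bond between the labelled atoms breaks outright.

What becomes of the bonds already there? O9-C2 drops to a single bond, and C2-C5 rises to a double bond. C5-C8 drops to a single bond. C3-O4 drops to a single bond. O10-C8 is drawn as a double bond on both sides.

What is new in the product? The molecule `C[C@@:3]1(C(F)(F)F)[O:4][C:8](=[O:10])[CH:5]=[C:2](C2CCCC2)[O:9]1` holds a new ring of six atoms: C3, O9, C2, C5, C8 and O4. C3, drawn with one defined configuration, now bears two ring oxygens, the methyl group and the trifluoromethyl group. C8 now bears the ring oxygen O4 beside its carbonyl oxygen O10.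

Counted from the complex of the two partners: electronic energies, gas phase, geometries from B3LYP-D3(BJ)/def2-SVP throughout. From the separated molecules this step's barrier at B3LYP-D3(BJ)/def2-SVP reads -3.4 kcal/mol: the minus sign means that the saddle point lies below them; they first bind to a complex 8.9 kcal/mol below them, and from that complex the barriers here are counted. The depth of the complex is no sharp number here: in a double-zeta basis close partners borrow each other's basis functions, and that lowers both the complex and the transition state by a few kcal/mol against the separated molecules.

This step's barrier is 5.5 kcal/mol at B3LYP-D3(BJ)/def2-SVP and 7.6 kcal/mol at B3LYP-D3(BJ)/def2-TZVP: it moves by +2.1 kcal/mol. In its class, 248 steps computed alike, the same change comes to +1.7 kcal/mol in the median and to between +0.8 kcal/mol and +2.4 kcal/mol in eight of ten: this step lies inside that span. A next step of this class computed alike: its barrier at B3LYP-D3(BJ)/def2-SVP plus the class's median, give or take 0.9 kcal/mol, is what to expect at B3LYP-D3(BJ)/def2-TZVP: it held in eight of ten or more of these steps. For this step the sum is 7.2 kcal/mol and the barrier at B3LYP-D3(BJ)/def2-TZVP 7.6 kcal/mol: 0.4 kcal/mol apart, within the allowance; with nothing added the two barriers lie 2.1 kcal/mol apart; this step is one of the 248 steps counted.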